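`Clc1ccccc1-[c:6]1[n:10][n:3][cH:5][n:9][n:1]1.C[C:2]#[CH:4]>>C[C:2]1=[CH:4][C@:6]2(c3ccccc3Cl)[N:10]=[N:3][C@H:5]1[N:9]=[N:1]2`

`Br[c:6]1[n:10][n:3][cH:5][n:9][n:1]1.C[C:2]#[CH:4]>>C[C:2]1=[CH:4][C@:6]2(Br)[N:10]=[N:3][C@H:5]1[N:9]=[N:1]2`

Read from left to right, both reactions drawn here are of one class: each is a Diels-Alder reaction of an azine with an alkyne.

The two structures differ at one place: C6 of the azine carries a 2-chlorophenyl ring in the 2-chlorophenyl member and a bromine atom in the bromo member. Each azine is a tetrazine, a six-membered ring in which C6 and C5 stand opposite each other, joined through N10 and N3 on one side and through N1 and N9 on the other; C5 bears a hydrogen atom. The partner in both members is propyne, whose triple bond C4-C2 has a hydrogen atom on C4 and a methyl group on C2. In both reactions two bonds form, C6-C4 and C5-C2, so the alkyne spans the ring across its two carbons. No bond breaks as drawn. Within the ring, C6-N1, C6-N10, N9-C5 and N3-C5 each drop to a single bond, while N1-N9 and N10-N3 each rise to a double bond; C4-C2 passes from triple to double. The changed group sits directly on a reacting atom, C6, which takes on the new bond to C4. In the 2-chlorophenyl member a ring carbon is bonded to C6 and the chlorine stands on the neighbouring ring carbon; in the bromo member the bromine is bonded to C6 itself. Each product is a bicycle with C5 and C6 as bridgeheads, linked by three two-atom bridges: N10 and N3, N1 and N9, C4 and C2.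

Both members' barriers are counted from the separated molecules; the barriers are given at B3LYP-D3(BJ)/def2-SVP, in the gas phase, all of them; both kinds of energy rest on the geometries computed at B3LYP-D3(BJ)/def2-SVP, and the harmonic frequencies are computed there too; gaps of 1.0 kcal/mol or less are left uncalled; the zero-point-corrected energy is the electronic energy plus the zero-point energy of the harmonic vibrations.

The 2-chlorophenyl member comes to a barrier of 11.6 kcal/mol in electronic energy, the bromo member to one of 13.5 kcal/mol: the two lie 1.9 kcal/mol apart, and the 2-chlorophenyl member has the lower barrier.

The barriers in the zero-point-corrected energy are 13.0 kcal/mol for the 2-chlorophenyl member and 14.7 kcal/mol for the bromo member: the two lie 1.7 kcal/mol apart, and the 2-chlorophenyl member has the lower barrier.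

Between electronic energy and the zero-point-corrected energy the two barriers move by +1.4 kcal/mol (the 2-chlorophenyl member) and +1.2 kcal/mol (the bromo member); taken as the bromo member's barrier less the 2-chlorophenyl member's, the gap is +1.9 kcal/mol in electronic energy and +1.7 kcal/mol in the zero-point-corrected energy, a move of 0.2 kcal/mol.

Taking the counted pairs of the class together, 150 pairs of 119 reactions, a gap moves by 0.2 kcal/mol in the median where a barrier moves by 1.2 kcal/mol (sizes alone), and by 0.3 kcal/mol or less in eight pairs of ten; where the gap is called in electronic energy, in 74 pairs, the order holds in the zero-point-corrected energy in 73, turns in none and is too close to call in 1; this pair is one of those counted.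

Turning to a further pair of the class, carry the gap over from electronic energy to the zero-point-corrected energy unchanged and allow 0.3 kcal/mol, which covers eight cases of ten; the barriers themselves move at least twice as far: 1.2 kcal/mol in the median against 0.2 kcal/mol; these numbers are on the change of the kind of energy alone, not on how true the harmonic treatment is.

For this pair the gap's move is 0.2 kcal/mol: within the 0.3 kcal/mol that covers eight cases of ten; the order of the two holds, with the 2-chlorophenyl member the lower in electronic energy as in the zero-point-corrected energy.

How often such an estimate holds was counted on some computed cases of the class; for further cases it may hold less often.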